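`C[C:1](=[O:3])[C:9](CC#N)=[C:6]=[O:2].FC(F)(F)[CH:8]=[O:10]>>C[C:1]1=[C:9](CC#N)[C:6](=[O:2])[O:10][C@@H:8](C(F)(F)F)[O:3]1`

`C[C:1](=[O:3])[C:9](C1CCC1)=[C:6]=[O:2].FC(F)(F)[CH:8]=[O:10]>>C[C:1]1=[C:9](C2CCC2)[C:6](=[O:2])[O:10][C@@H:8](C(F)(F)F)[O:3]1`

Taken from left to right as drawn, each of the two reactions is a [4+2] cycloaddition of an alpha-oxoketene with a carbonyl compound to a 1,3-dioxin-4-one.

Both reactions have the same aldehyde partner, trifluoroacetaldehyde, and the same reacting atoms. On the left-hand side of the cyanomethyl member and of the cyclobutyl member stand two separate molecules. In the ketene partner, C9 carries the acetyl carbonyl, C1 with O3, and is double-bonded to C6, which is in turn double-bonded to O2. In the aldehyde partner, C8 is double-bonded to O10 and carries a hydrogen and the trifluoromethyl group. On the right-hand side of each member stands one molecule with a six-membered ring, running O3, C1, C9, C6, O10, C8 and back to O3. Two bonds are new on that side: O3-C8 forms and C6-O10 forms. The double bonds O3-C1, C9-C6 and C8-O10 are gone, and each of the three drops to a single bond. C1-C9 rises to a double bond inside the ring. The one group that is changed stands on C9: a cyanomethyl group, joined through its methylene carbon, in the cyanomethyl member, and a cyclobutyl ring, joined through one ring carbon, in the cyclobutyl member. On both sides of each reaction this group sits directly on C9, an atom whose bonds change, and next to C1 and C6.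

Structures are not part of the comparison: reactants and products are those optimised at B3LYP-D3(BJ)/def2-SVP for both levels; lower means further towards the negative; at 1.0 kcal/mol or less apart, two reaction energies are too close to call; gas phase and electronic energy are common to the four reaction energies; both reaction energies are defined alike: the difference between the separate, relaxed molecules of the two sides, with the left-hand side subtracted.

The cyanomethyl member has a reaction energy of -30.9 kcal/mol at B3LYP/def2-SVP, the cyclobutyl member one of -30.7 kcal/mol, 0.2 kcal/mol from each other: no lower member is named.

At B3LYP-D3(BJ)/def2-SVP, -37.5 kcal/mol is computed as the reaction energy of the cyanomethyl member, -36.0 kcal/mol as that of the cyclobutyl member: a difference of 1.5 kcal/mol, and the cyanomethyl member lies lower.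

The difference, the cyclobutyl member's reaction energy less the cyanomethyl member's, is itself a reaction energy: that of a formal exchange, the cyclobutyl member's reaction run forwards and the cyanomethyl member's run backwards.

On going from B3LYP/def2-SVP to B3LYP-D3(BJ)/def2-SVP the reaction energy of the cyanomethyl member shifts by -6.6 kcal/mol, the one of the cyclobutyl member by -5.3 kcal/mol: the difference goes from +0.2 kcal/mol to +1.5 kcal/mol, a change of 1.3 kcal/mol.

From 468 reactions of this class 824 pairs were formed and counted: one reaction energy shifts by 5.6 kcal/mol and a pair's difference by 0.5 kcal/mol (median sizes); in eight pairs out of ten the difference changes by 1.1 kcal/mol at most; a lower member can be named at B3LYP/def2-SVP in 568 pairs: at B3LYP-D3(BJ)/def2-SVP the same member is lower in 499, the other in 1, and the call is too close in 68; the pairs counted for the class include this pair.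

For a pair of the class that was not counted, the difference at B3LYP-D3(BJ)/def2-SVP can be put equal to the one at B3LYP/def2-SVP, a rule that is off by 1.1 kcal/mol or less eight times out of ten; of the 568 ranked pairs the ranking survives in 499; a difference changes by 0.5 kcal/mol in the median, a reaction energy on its own shifts by 5.6 kcal/mol: at least twice as much; whether either level is right in itself, these counts do not say.

Held against that rule, this pair's difference changes by 1.3 kcal/mol, outside the rule's 1.1 kcal/mol; and a ranking is possible at B3LYP-D3(BJ)/def2-SVP (the cyanomethyl member lower) but not at B3LYP/def2-SVP.

How often such an estimate holds was counted on some computed cases of the class; for further cases it may hold less often.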